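`C/[N+:4]([CH2-:9])=[CH:3]/[C:8](C)=[O:1].Br[C:5]#[CH:7]>>C[N:4]1[CH2:9][C:5](Br)=[CH:7][C@H:3]1[C:8](C)=[O:1]`

`C/[N+:4]([CH2-:9])=[CH:3]/[C:8](C)=[O:1].CO[C:5]#[CH:7]>>CO[C:5]1=[CH:7][C@H:3]([C:8](C)=[O:1])[N:4](C)[CH2:9]1`

The two reactions shown share their class: either one, taken from left to right as drawn, is a 1,3-dipolar cycloaddition of an azomethine ylide to an alkyne.

Both reactions have one azomethine ylide on the left-hand side: N4 bears a methyl group and the formal positive charge, C9 is a methylene end with the formal negative charge, and C3, doubly bonded to N4, bears an acetyl group through C8. Its partner on that side is a terminal alkyne, with a triple bond between C5 and C7 and a hydrogen on C7. The right-hand side of each reaction is one neutral molecule, with a five-membered ring of N4, C9, C5, C7 and C3. Two bonds form, the same two in both members: C3-C7 and C9-C5. The triple bond C7-C5 of the left-hand side stands as a double bond on the right-hand side, N4 is singly bonded to C3 there, and both formal charges are gone. The one group changed is the substituent on C5: a bromine atom in the bromo member, and a methoxy group, bound through its oxygen, in the methoxy member. On each side this group stands directly on C5, an atom of the new bond C9-C5 and of the bond C7-C5.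

Only the level changes; the reaction energies stay electronic and in the gas phase; lower means more negative or less positive, and a lower member is named only where the two differ by more than 1.0 kcal/mol; both reaction energies are defined alike: the difference between the separate, relaxed molecules of the two sides, with the left-hand side subtracted; reactants and products keep the structures optimised at B3LYP-D3(BJ)/def2-SVP, at whichever level their energy is computed.

Taken at B3LYP-D3(BJ)/def2-SVP, the reaction energy is -75.0 kcal/mol in the bromo member's case and -78.8 kcal/mol in the methoxy member's; the two differ by 3.8 kcal/mol, with the methoxy member the lower.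

At B3LYP-D3(BJ)/def2-TZVP the bromo member shows a reaction energy of -68.7 kcal/mol, the methoxy member one of -71.8 kcal/mol: the methoxy member is lower in reaction energy by 3.1 kcal/mol.

Subtracting the bromo member's reaction energy from the methoxy member's gives the energy of a formal exchange: the methoxy member's reaction forwards, the bromo member's backwards.

Putting B3LYP-D3(BJ)/def2-TZVP in place of B3LYP-D3(BJ)/def2-SVP shifts the bromo member's reaction energy by +6.3 kcal/mol and the methoxy member's by +7.0 kcal/mol; with its sign, the difference is -3.8 kcal/mol before and -3.1 kcal/mol after the change, 0.7 kcal/mol apart.

For this class the count runs over 545 pairs, which draw on 374 reactions: the median sizes are 7.3 kcal/mol for the shift of a reaction energy and 0.5 kcal/mol for the change of a difference; in eight pairs out of ten the change stays at 0.9 kcal/mol or less; 468 pairs can be ranked at B3LYP-D3(BJ)/def2-SVP, and at B3LYP-D3(BJ)/def2-TZVP the ranking is unchanged in 448, reversed in none and lost, as too close, in 20; that count includes this pair.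

Looking ahead to the next pair of this class, the difference at B3LYP-D3(BJ)/def2-SVP is kept as the estimate at B3LYP-D3(BJ)/def2-TZVP, with 0.9 kcal/mol either way covering eight cases out of ten; of the 468 ranked pairs the ranking survives in 448; for a single reaction energy the median shift is 7.3 kcal/mol, two times the difference's 0.5 kcal/mol or more; whether either level is right in itself, these counts do not say.

This pair's own difference changes by 0.7 kcal/mol between the two settings, within the rule's 0.9 kcal/mol; the ranking is the same both times: the methoxy member lies lower at B3LYP-D3(BJ)/def2-SVP and at B3LYP-D3(BJ)/def2-TZVP.

How often such an estimate holds was counted on some computed cases of the class; for further cases it may hold less often.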